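`O=[C:6]1[CH2:8][C:5](c2ncco2)=[C:1](c2ccccc2)[CH2:3][O:4]1>>O=[C:6]=[O:4].c1ccc([C:1]([C:5](c2ncco2)=[CH2:8])=[CH2:3])cc1`

`O=[C:6]1[CH2:8][C:5](C(F)(F)F)=[C:1](c2ccccc2)[CH2:3][O:4]1>>O=[C:6]=[O:4].FC(F)(F)[C:5](=[CH2:8])[C:1](c1ccccc1)=[CH2:3]`

One class holds both reactions shown: taken from left to right as drawn, either one is a retro-hetero-Diels-Alder loss of carbon dioxide from a 3,6-dihydro-2-pyranone to a diene.

The oxazol-2-yl member carries an oxazol-2-yl group on C5 of the ring, and the trifluoromethyl member carries a trifluoromethyl group on that same carbon; nothing else separates the two starting materials. The left-hand side of each reaction is one molecule, a six-membered ring. C6, the carbonyl carbon, is bonded to O4 and to the methylene C8; C8 is bonded to C5; C5 is double-bonded to C1, which bears a phenyl group; C1 is bonded to the methylene C3, and C3 closes the ring at O4. The right-hand side is two molecules: carbon dioxide, made up of C6, O4 and the carbonyl oxygen, and an open-chain diene with C8 and C3 as its two methylene ends.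

In both reactions C8-C6 breaks and C3-O4 breaks, which opens the ring in two places. C8-C5 rises to a double bond, C1-C3 rises to a double bond, and O4-C6 rises to a double bond. C5-C1 drops to a single bond. The changed group sits directly on an atom whose bonds change: C5 is an end of both C8-C5 and C5-C1. Neither breaking bond ends on C5. On the right-hand side the group stands on C5 as an inner carbon of the diene, next to the methylene C8.

For both members the reaction energy is taken between the separate, relaxed molecules of the two sides, right-hand side less left-hand side; the same structures, those optimised at B3LYP-D3(BJ)/def2-SVP, are used at both levels; two reaction energies within 1.0 kcal/mol of each other are too close to call; otherwise the more negative one is named as the lower; gas phase and electronic energy are common to the four reaction energies.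

The oxazol-2-yl member has a reaction energy of 3.1 kcal/mol at M06-2X/def2-TZVP, the trifluoromethyl member one of 0.7 kcal/mol; the trifluoromethyl member's reaction energy is the lower of the two, by 2.4 kcal/mol.

The oxazol-2-yl member's reaction energy at ωB97M-V/def2-TZVP amounts to 2.9 kcal/mol, the trifluoromethyl member's to 1.4 kcal/mol: the trifluoromethyl member is lower in reaction energy by 1.5 kcal/mol.

Subtracting the oxazol-2-yl member's reaction energy from the trifluoromethyl member's gives the energy of a formal exchange: the trifluoromethyl member's reaction forwards, the oxazol-2-yl member's backwards.

As the level changes, the oxazol-2-yl member's reaction energy shifts by -0.2 kcal/mol, the trifluoromethyl member's by +0.7 kcal/mol; the difference was -2.4 kcal/mol and becomes -1.5 kcal/mol: a change of 0.9 kcal/mol.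

The count for this class covers 387 pairs built from 306 reactions: the median sizes are 0.3 kcal/mol for the shift of a reaction energy and 0.3 kcal/mol for the change of a difference; in eight pairs out of ten the change stays at 0.6 kcal/mol or less; a lower member is named at M06-2X/def2-TZVP in 272 pairs; at ωB97M-V/def2-TZVP that member stays lower in 255, gives way in none, and the call is too close in 17; this pair was itself counted.

For a pair of the class that was not counted, the difference at M06-2X/def2-TZVP serves as the estimate at ωB97M-V/def2-TZVP, to within 0.6 kcal/mol eight times out of ten; the lower member stays the lower in 255 of 272 pairs that can be ranked; for a single reaction energy the median shift, 0.3 kcal/mol, is not above the 0.3 kcal/mol by which a difference changes; the accuracy of either level is not what these counts test.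

Held against that rule, this pair's difference changes by 0.9 kcal/mol, outside the rule's 0.6 kcal/mol; and the trifluoromethyl member keeps the lower reaction energy from M06-2X/def2-TZVP to ωB97M-V/def2-TZVP.

How often such an estimate holds was counted on some computed cases of the class; for further cases it may hold less often.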